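`C[C:9]1=[C:6](Oc2ccccc2)[CH2:3]C[CH2:7]1`

I start with the ring as drawn. It has five atoms. C9 carries a methyl group. C6 carries a phenoxy group. C9 and C6 share the ring double bond. C3 sits next to C6, and C7 sits next to C9. H3 is one of the hydrogens on C3, and H7 is one of the hydrogens on C7. A single unlabelled methylene links C3 and C7. That settles the reactant.

The step as drawn is `C[C:9]1=[C:6](Oc2ccccc2)[CH2:3]C[CH2:7]1>>C[C:9]1=[CH:7]C[CH:3]=[C:6]1Oc1ccccc1.[H][H]`.

As drawn, from left to right, this step is a loss of dihydrogen from a five-membered ring (a 1,4-elimination across the ring).

I read off what must change. H3-H7 forms. H3-C3 breaks. C7-H7 breaks. C6-C9 drops to a single bond. C3-C6 and C9-C7 each rise to a double bond. The ring stays, now with two double bonds.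

Before any number, I set out the forecaster's line. The forecaster pictured one cyclic transition state, with both carbon-hydrogen bonds stretching as the two hydrogens closed in. It concluded that the path should run in one stage with no intermediate. The forecaster reasoned that the step would be costly because the two hydrogens would have to reach bonding distance while both carbon-hydrogen bonds were stretched. The methyl and phenoxy groups were expected to help only slightly. The forecaster argued that the oxygen lone pair would stabilize the emerging C3-C6 double bond. The methyl group was thought to give C9-C7 only weak help. The forecaster concluded that H3-C3 would change before C7-H7. The forecaster expected a central transition state because both sides would need heavy bond stretching.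

Now I turn to the calculation. The level is B3LYP-D3(BJ)/def2-SVP in the gas phase, the energies are given in electronic energy and a barrier is counted from the minimum at the reactant end of the path, unless something else is named. Bond orders are Wiberg bond orders in the IAO basis and charges are IAO charges.

I look at H3-H7, H3-C3 and C7-H7 on the climb. 25% into the stretch of the path in which the bonds change, the electronic energy at B3LYP-D3(BJ)/def2-SVP in the gas phase stands at 54.8 kcal/mol above the minimum at the reactant end of the path; H3-H7 is 1.23 Å long (bond order 0.21), H3-C3 is 1.40 Å long (0.66), C7-H7 is 1.41 Å long (0.66).

Where does the transition state lie? The transition state comes at 41% of the stretch of the path in which the bonds change. As for its position, the blind forecast that the transition state would be central holds: early or late is judged here by the bond orders: on average the three forming and breaking bonds have come 55% of their way at the transition state (early under 40%, late over 60%), which makes it central; the place on the way, in per cent of the stretch, is a second measure.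

How high is the saddle point? The calculation gives a 66.4 kcal/mol barrier above the minimum at the reactant end of the path, in electronic energy at ωB97M-V/def2-TZVP//B3LYP-D3(BJ)/def2-SVP in the gas phase. Beside it stands a 62.4 kcal/mol barrier above the minimum at the reactant end of the path, in electronic energy at B3LYP-D3(BJ)/def2-SVP in the gas phase. The blind forecast of 58.0 kcal/mol for the barrier in electronic energy above the minimum at the reactant end of the path at B3LYP-D3(BJ)/def2-SVP in the gas phase was 4.4 kcal/mol too low.

And the two carbon-hydrogen bonds, how do they move against each other? The blind forecast that H3-C3 would change before C7-H7 along the path does not hold: along the path C7-H7 and H3-C3 change together. I check them once more at the saddle point. At the transition state, C7-H7 and H3-C3 are about equally far along.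

How many stages are there? The blind forecast that the path would run in one stage holds: the path runs in one stage.

I go back to H3-H7, with H3-C3 and C7-H7 beside it, on the far side of the saddle point. 94% into the stretch of the path in which the bonds change, the electronic energy at B3LYP-D3(BJ)/def2-SVP in the gas phase stands at 46.0 kcal/mol above the minimum at the reactant end of the path; H3-H7 is 0.77 Å long (bond order 0.91), H3-C3 is 2.10 Å long (0.05), C7-H7 is 2.12 Å long (0.05). The path goes on beyond the point at 94% of that stretch: the energy there is still 14.0 kcal/mol above the minimum at the product end of the path. The step has a reaction energy of 32.0 kcal/mol between the minima at the two ends of the path, in electronic energy at B3LYP-D3(BJ)/def2-SVP in the gas phase.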